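How high is the barrier for this step, `C[N:5]1CCC[C@@H]2CN(C(=O)c3cccc(c3)Br)C[C@@H]21.C[CH2:6][Br:3]>>C[N@@+:5]1([CH2:6]C)CCC[C@@H]2CN(C(=O)c3cccc(Br)c3)C[C@@H]21.[Br-:3]`, and how long are the two changing bonds at the saddle point?

The forecaster reasoned that two neutral partners would become a separated pair of charges here, and that nothing around them would ease the growing dipole. It reasoned that the barrier would have to pay for this separation.

Now look at the drawing with that thought in mind. The change drawn is an SN2 attack on an alkyl halide by a tertiary amine. N5 is a ring nitrogen that bears a methyl group, and C6 is the methylene carbon of the bromoethane, bonded to Br3. One bond forms, N5-C6, and one breaks, C6-Br3.

The forecaster reasoned that a good leaving group and a strong amine nucleophile would help. It argued that the three carbon groups on N5 and the methyl group on C6 would hinder backside approach. It thought that these groups would raise the barrier above the simplest amine and methyl bromide cases. It also thought that the amide nitrogen beyond the ring-fusion carbon would slightly lower the nucleophilicity of N5.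

For the geometry, the forecaster reasoned that charge would have to build on bromine at the saddle point, so the carbon-bromine bond should be stretched clearly beyond a normal bond. It expected the forming N5-C6 bond to be clearly advanced toward its final length. That bond should stay somewhat long because of the groups around N5.

Now let us turn to the calculation. Geometries and energies were computed with a neural network potential named OrbMol v2. Throughout, values are gas-phase electronic energy, counted from the complex of both partners, where nothing else is named. For this step the computation shows a 30.9 kcal/mol barrier. The blind guess of 25.0 kcal/mol for the barrier lies 5.9 kcal/mol under the calculated value. The path was traced from a single starting conformer.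

Next comes the geometry, and with it one convention: bond orders (Wiberg) and charges are those of GFN2-xTB. The computed structure has N5-C6-Br3 at 157° at the saddle.

Take the breaking bond now. The reactants show C6-Br3 measuring 1.96 Å at the reactant end. The saddle point has a C6-Br3 bond order of 0.50 at the saddle point, and with it C6-Br3 at 2.58 Å at the saddle. The guess of 2.52 Å for C6-Br3 is 0.06 Å shorter than the calculated value.

That leaves the new bond. The product shows N5-C6 measuring 1.53 Å at the path's end. The saddle point has an N5-C6 bond order of 0.37 in the transition state, and with it N5-C6 at 1.97 Å at the transition state. The forecast of 2.08 Å for N5-C6 is 0.11 Å longer than the calculated value. The potential mimics ωB97M-V with def2-TZVPD.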